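`[CH2:6]=[S+:2][O-:5].FC(F)(F)[C:9]#[CH:3]>>FC(F)(F)[C:9]1=[CH:3][CH2:6][S:2][O:5]1`

`C1CC1[C:6](C1CC1)=[S+:2][O-:5].FC(F)(F)[C:9]#[CH:3]>>FC(F)(F)[C:9]1=[CH:3][C:6](C2CC2)(C2CC2)[S:2][O:5]1`

As drawn, from left to right, either reaction is a 1,3-dipolar cycloaddition of a sulfine (a thiocarbonyl oxide) to an alkyne.

One change between the two drawings: C6 carries two hydrogens in the hydrogen member and two cyclopropyl rings in the cyclopropyl member. That position is a reacting atom: C6 gains a bond in the step. Each cyclopropyl ring is joined to C6 through one of its three carbons.

Apart from that, both members use the same atoms. The sulfine is a three-atom chain: C6 is double-bonded to S2, S2 is singly bonded to O5, S2 has a formal plus charge and O5 a formal minus charge. The other molecule is a terminal alkyne: C3 bears one hydrogen, C3-C9 is the triple bond, and C9 bears the trifluoromethyl group, which stays untouched in the drawing.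

Bonds, told once for both members: C6-C3 forms, joining the carbon end of the sulfine to the hydrogen-bearing alkyne carbon, and O5-C9 forms, joining the oxygen end to the alkyne carbon with the trifluoromethyl group. In the same step, C6-S2 drops to a single bond and the triple bond C3-C9 becomes a double bond. No bond breaks outright as drawn.

Each product is a neutral ring of five atoms, read round as C9, C3, C6, S2, O5 and back to C9, with its double bond between C9 and C3. C6 is the saturated ring carbon and keeps its two substituents.

A gap is called only where it is larger than 1.0 kcal/mol; both members' barriers are counted from the separated molecules; all barriers here come from one level, B3LYP-D3(BJ)/def2-SVP, in the gas phase; the geometries come from B3LYP-D3(BJ)/def2-SVP for both kinds of energy, the harmonic frequencies from the same level; for the free energies every molecule counts as an ideal gas at 1 atm and 298.15 K; at the saddle point the two molecules move as one: of two molecules' translation and rotation only one molecule's is left, and the free energy counts that loss where the electronic energy does not.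

In electronic energy, the hydrogen member has a barrier of 10.3 kcal/mol and the cyclopropyl member one of 12.2 kcal/mol; the hydrogen member's is the lower by 1.9 kcal/mol.

In free energy the barrier is 23.0 kcal/mol for the hydrogen member and 25.1 kcal/mol for the cyclopropyl member; the gap is 2.1 kcal/mol, and the lower barrier is the hydrogen member's.

The barriers move by +12.7 kcal/mol for the hydrogen member and by +12.9 kcal/mol for the cyclopropyl member between electronic energy and free energy; with its sign, as the cyclopropyl member's barrier less the hydrogen member's, the gap reads +1.9 kcal/mol and then +2.1 kcal/mol: a move of 0.2 kcal/mol.

Over 562 counted pairs, made of 457 reactions of this class, barriers move by 13.5 kcal/mol in the median, gaps by 0.4 kcal/mol, each taken without its sign; in eight of ten pairs the gap moves by 0.7 kcal/mol at most; the order that is called in electronic energy, in 276 pairs, stands in free energy in 221, is turned round in none and is too close to call in 55; this pair is among those counted.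

Turning to a further pair of the class, the gap in electronic energy carries over to free energy as it is, within 0.7 kcal/mol in eight cases of ten; the barriers themselves move at least twice as far: 13.5 kcal/mol in the median against 0.4 kcal/mol; the 0.7 kcal/mol comes from the spread of the gaps' moves and holds nothing of the error of the harmonic treatment.

This pair's own move of the gap, 0.2 kcal/mol, lies within the 0.7 kcal/mol of eight in ten; the order of the two holds, with the hydrogen member the lower in electronic energy as in free energy.

How often such an estimate holds was counted on some computed cases of the class; for further cases it may hold less often.

A basis as small as def2-SVP describes oxidised sulfur poorly. Outside that comparison, on the same geometries, the more reliable ωB97M-V/def2-TZVP gives electronic barriers of 19.9 kcal/mol for the hydrogen member and 21.1 kcal/mol for the cyclopropyl member.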